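The question is how high the barrier of the step below stands and how long its two changing bonds are at the saddle point. The forecaster could see the structures, the bonds that change and what was asked; it saw no number of the calculation. The reaction as drawn is `c12c(n(-c3ccc(cc3)Br)cc1[C@H]1[C@H](O)[C@H](O)[C@@H](CO)O1)c(N)nc[n:4]2.[CH2:1](C(NC)=O)[Cl:9]>>O[C@H]1[C@@H](O)[C@@H](O[C@@H]1CO)c1c2[n+:4]([CH2:1]C(=O)NC)cnc(N)c2n(c1)-c1ccc(Br)cc1.[Cl-:9]`. The change drawn is an SN2 attack on an alkyl halide by the ring nitrogen of a pyridine-type ring. The substrate carries N4, and the chloroacetamide carries C1 and Cl9. In the drawing, N4-C1 forms and C1-Cl9 breaks, and two neutral reactants give a cation and chloride.

The forecaster reasoned that creating this pair of charges would demand a high barrier. It expected the carbon-chlorine bond to need a long stretch before chloride could take up the negative charge. The forecaster argued that the amide carbonyl would assist by mixing its acceptor orbital with the breaking bond. The ring amino group and the fused pyrrole should push density towards N4 and make it a better nucleophile. The amide hydrogen and the sugar hydroxyl groups were thought to help hold the departing chloride. The forecaster judged that the sugar near N4 would make approach somewhat harder. It thought that contacts between the partners would have to reorganise at some cost in free energy. The forecaster concluded that these effects would partly offset one another. It expected the carbon-chlorine bond to be stretched clearly past its normal length. The forming N4-C1 bond should remain longer than in the product.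

Coordinates and energies come from a neural network potential, OrbMol v2. Barriers count from the complex of both partners, in gas-phase free energy (298 K and 1 atm, low modes treated after Grimme), save where noted. The computation gives a barrier of 28.7 kcal/mol. The blind forecast of 24.0 kcal/mol for the barrier was 4.7 kcal/mol too low. The path was traced from a single initial conformer.

Now the geometry of the saddle point and the state of its bonds. The computed structure has N4-C1-Cl9 at 163° in the transition structure. For the next two quantities, charges and Wiberg bond orders are those of GFN2-xTB. The two changing bonds appear as N4-C1 with a bond order of 0.33 at the transition state and C1-Cl9 with a bond order of 0.51. Between the partners, the substrate has given up charge at the saddle point, and the chloroacetamide has taken up charge at the transition state.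

There remain the two lengths, and the bond that breaks comes up now. Computed values are C1-Cl9 at 1.80 Å at the reactant end of the path, against C1-Cl9 at 2.31 Å at the saddle. The guess of 2.35 Å for C1-Cl9 ended up 0.04 Å too long. The bond that forms comes up next, with N4-C1 measuring 1.48 Å at the path's end, against N4-C1 at 2.08 Å at the transition state. The forecast of 1.97 Å for N4-C1 lay 0.11 Å too short. The potential approximates ωB97M-V in def2-TZVPD.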